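`O=[C:8]1[CH:7]=[C:3](F)[C@@H:2]1F`

I start with the drawing. C2 carries a fluorine and a hydrogen, and it is bonded to the carbonyl carbon C8. C3 carries the second fluorine and is double-bonded to C7, which bears one hydrogen. The ring is four-membered.

The step as drawn is `O=[C:8]1[CH:7]=[C:3](F)[C@@H:2]1F>>O=[C:8]=[CH:7]/[C:3](F)=[CH:2]/F`.

As drawn, from left to right, this step is an electrocyclic ring opening of a cyclobutenone to a vinylketene.

I commit to the bond changes now. C8-C2 breaks. C8-C7 rises to a double bond, C3-C2 rises to a double bond, and C7-C3 drops to a single bond. No bond forms, so I am left with an open chain.

What should this cost? The forecaster reasoned that opening this small ring would cost less than a simple bond cleavage. It expected the developing ketene and the new conjugation to stabilize the transition state. The forecaster reasoned that the fluorine on C2 would rotate outward, and that this path would bring the barrier well below that of the parent ring. For the overall energy, the forecaster argued that ring opening and conjugation would favour the ketene, but that the ketene itself would be an unstable group. It also thought that moving the fluorine on C2 onto a doubly bonded carbon would be slightly unfavourable. The forecaster concluded that the opening would be close to thermoneutral and modestly uphill in electronic energy.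

Now I fix my terms before I touch any energy.

The level is ωB97M-V/def2-TZVP//B3LYP-D3(BJ)/def2-SVP in the gas phase and the energies are given in electronic energy, unless something else is named; a barrier is counted from the reactant at its lowest located minimum.

How high is the saddle point? The calculation finds a barrier of 24.2 kcal/mol in electronic energy above the reactant at its lowest located minimum at ωB97M-V/def2-TZVP//B3LYP-D3(BJ)/def2-SVP in the gas phase.

On the height of this climb, the blind forecast of 26.0 kcal/mol for the barrier in electronic energy above the reactant at its lowest located minimum at ωB97M-V/def2-TZVP//B3LYP-D3(BJ)/def2-SVP in the gas phase came out 1.8 kcal/mol too high, which counts as a hit.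

Next I move away from the bare electronic energy, one kind at a time. With the zero-point term I write down a barrier of 22.6 kcal/mol in electronic energy with zero-point energy above the reactant at its lowest located minimum at ωB97M-V/def2-TZVP//B3LYP-D3(BJ)/def2-SVP in the gas phase. Thermal terms bring me to a barrier of 22.6 kcal/mol in enthalpy above the reactant at its lowest located minimum at ωB97M-V/def2-TZVP//B3LYP-D3(BJ)/def2-SVP in the gas phase.

The free energy of activation is the free-energy difference between the transition state and the reactant, the quantity that governs the rate of the step.

For that quantity I have a barrier of 22.6 kcal/mol in free energy (harmonic, 1 atm) above the reactant at its lowest located minimum at ωB97M-V/def2-TZVP//B3LYP-D3(BJ)/def2-SVP in the gas phase.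

Going from electronic energy to free energy (harmonic, 1 atm) at B3LYP-D3(BJ)/def2-SVP in the gas phase lowers the barrier, counted from the reactant at its lowest located minimum, by 1.6 kcal/mol.

Treating the low modes after Grimme gives a barrier of 22.6 kcal/mol in free energy (low modes after Grimme, 1 atm) above the reactant at its lowest located minimum at ωB97M-V/def2-TZVP//B3LYP-D3(BJ)/def2-SVP in the gas phase. Changing the standard state in the harmonic treatment leaves me with a barrier of 22.6 kcal/mol in free energy (harmonic, 1 M) above the reactant at its lowest located minimum at ωB97M-V/def2-TZVP//B3LYP-D3(BJ)/def2-SVP in the gas phase. The same change in the Grimme treatment leaves me with a barrier of 22.6 kcal/mol in free energy (low modes after Grimme, 1 M) above the reactant at its lowest located minimum at ωB97M-V/def2-TZVP//B3LYP-D3(BJ)/def2-SVP in the gas phase.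

Where does the step lead?

I start with a reaction energy of -1.3 kcal/mol in electronic energy between the minima at the two ends of the path at B3LYP-D3(BJ)/def2-SVP in the gas phase.

Then comes a reaction energy of 0.9 kcal/mol in electronic energy between the minima at the two ends of the path at ωB97M-V/def2-TZVP//B3LYP-D3(BJ)/def2-SVP in the gas phase.

Last I have a reaction energy of 1.1 kcal/mol in electronic energy between the separate, relaxed molecules of the two sides at ωB97M-V/def2-TZVP//B3LYP-D3(BJ)/def2-SVP in the gas phase.

The blind forecast of 3.0 kcal/mol for the reaction energy in electronic energy between the separate, relaxed molecules of the two sides at ωB97M-V/def2-TZVP//B3LYP-D3(BJ)/def2-SVP in the gas phase came out 1.9 kcal/mol too high, which counts as a hit.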